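`CC(=O)[C:8](C)=[N+:4]=[N-:5].CC[C:7](C)=[S:9]`

How high is the barrier of this step, when one saddle point can be quoted as several different numbers?

Begin with the ring of five reacting atoms, C8, N4, N5, C7 and S9, and with the step as drawn: `CC(=O)[C:8](C)=[N+:4]=[N-:5].CC[C:7](C)=[S:9]>>CC[C@:7]1(C)[N:5]=[N:4][C@@:8](C)(C(C)=O)[S:9]1`. Reading the two sides, C8-S9 forms as a new bond and N5-C7 forms as a new bond. C8-N4 drops to a single bond, and S9-C7 drops to a single bond. C8 carries a methyl group and an acetyl group; C7 carries a methyl group and an ethyl group. The transition state is s-cis, with the oxygen of the non-reacting carbonyl group on the same side of its bond to C8 as the double bond C8-N4.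

The step drawn here, read from left to right, is a 1,3-dipolar cycloaddition of a diazo compound to a thiocarbonyl group.

Two questions stay open for this saddle point: which kind of energy goes with its height, and from where does the count start? We need a convention to begin with. Energies are given in electronic energy at ωB97M-V/def2-TZVP//B3LYP-D3(BJ)/def2-SVP in the gas phase and a barrier is counted from the separated molecules, unless something else is named. For this step the calculation gives a barrier of 7.2 kcal/mol above the separated molecules, in electronic energy at ωB97M-V/def2-TZVP//B3LYP-D3(BJ)/def2-SVP in the gas phase.

Now walk through the kinds of energy, one at a time. Zero-point motion enters first, and the step then has a barrier of 8.3 kcal/mol above the separated molecules, in electronic energy with zero-point energy at ωB97M-V/def2-TZVP//B3LYP-D3(BJ)/def2-SVP in the gas phase. Enthalpy comes next, with a barrier of 7.7 kcal/mol above the separated molecules, in enthalpy at ωB97M-V/def2-TZVP//B3LYP-D3(BJ)/def2-SVP in the gas phase. Free energy brings us to a barrier of 22.4 kcal/mol above the separated molecules, in free energy (harmonic, 1 atm) at ωB97M-V/def2-TZVP//B3LYP-D3(BJ)/def2-SVP in the gas phase.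

The treatment of low modes after Grimme gives each vibration an entropy between that of a harmonic oscillator and that of a free rotor, closer to the rotor the softer the vibration, while zero-point energy and enthalpy stay harmonic. Treated this way, the step has a barrier of 22.5 kcal/mol above the separated molecules, in free energy (low modes after Grimme, 1 atm) at ωB97M-V/def2-TZVP//B3LYP-D3(BJ)/def2-SVP in the gas phase.

The standard state is the last thing to change. The harmonic treatment then gives a barrier of 20.6 kcal/mol above the separated molecules, in free energy (harmonic, 1 M) at ωB97M-V/def2-TZVP//B3LYP-D3(BJ)/def2-SVP in the gas phase. The treatment after Grimme gives a barrier of 20.7 kcal/mol above the separated molecules, in free energy (low modes after Grimme, 1 M) at ωB97M-V/def2-TZVP//B3LYP-D3(BJ)/def2-SVP in the gas phase.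

Now the starting point. Two partners offer two zeros: the separated molecules, or the complex that they form. From that complex the step has a barrier of 14.7 kcal/mol above the complex of the two partners, in electronic energy at ωB97M-V/def2-TZVP//B3LYP-D3(BJ)/def2-SVP in the gas phase. The same zero also carries a barrier of 16.2 kcal/mol above the complex of the two partners, in free energy (low modes after Grimme, 1 M) at ωB97M-V/def2-TZVP//B3LYP-D3(BJ)/def2-SVP in the gas phase. Counted from the complex of the two partners the barrier in electronic energy at B3LYP-D3(BJ)/def2-SVP in the gas phase is 9.4 kcal/mol higher than counted from the separated molecules. The depth of the complex is no sharp number here: in a double-zeta basis close partners borrow each other's basis functions, and that lowers both the complex and the transition state by a few kcal/mol against the separated molecules.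

And where does the step lead? The path closes with a -13.0 kcal/mol reaction energy between the minima at the two ends of the path, in electronic energy at B3LYP-D3(BJ)/def2-SVP in the gas phase. It also shows a -21.5 kcal/mol reaction energy between the minima at the two ends of the path, in electronic energy at ωB97M-V/def2-TZVP//B3LYP-D3(BJ)/def2-SVP in the gas phase.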